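Question: for the reaction `[NH:6]=[CH2:3].CC(C)(O)[CH:8]([OH:4])[CH2:7]C>>C[CH2:7][CH2:3][NH2:6].CC(C)(O)[CH:8]=[O:4]`, how high is the barrier, how long are the two breaking bonds at the saddle point, and where between the two sides does the saddle point stand?

The forecaster could see the drawn structures, the bonds that change, and the method and medium. It could see no number of the calculation. The reactants are the imine `[CH2:3]=[NH:6]` and the diol `C[CH2:7][CH:8]([OH:4])C(C)(C)O`; the products are the amine `C[CH2:7][CH2:3][NH2:6]` and the aldehyde `CC(C)(O)[CH:8]=[O:4]`. As drawn, C3-C7 forms and N6-H4 forms, while C8-C7 breaks and O4-H4 breaks. C8-O4 rises to a double bond, and C3-N6 drops to a single bond. The reacting atoms form a ring of six atoms at the transition state. C7 is a methylene carbon of an ethyl group, and C8 bears the hydroxyl group with O4 and H4.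

The forecaster reasoned that C7 is a saturated alkyl carbon with no pi system beside it to support it between C8 and C3. It expected poor overlap at a roughly five-coordinate carbon, and it expected a very costly climb for that reason. The forecaster thought that the nitrogen of the imine would take the proton readily. It therefore expected O4-H4 to be stretched a good deal at the saddle point. The forecaster argued that the handing over of carbon should be the event that decides the energy, so C8-C7 should be strongly elongated as well. The forecaster judged the bonds traded to be roughly balanced in strength. With both breaking bonds stretched and the two sides expected to lie close in energy, the forecaster concluded that the transition state would be central.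

Bond orders (Wiberg, IAO basis) and IAO charges are ours, at B3LYP-D3(BJ)/def2-SVP on the geometries of the RGD1 data set. The saddle point and the energies are that set's own: electronic energies at B3LYP-D3/TZVP in the gas phase, each side as the set optimised it, each molecule on its own. The set assigned the saddle point to this reaction with a trained classifier, and it reports no path followed from it at a DFT level.

The geometry comes before the energies. For the breaking carbon-carbon bond the optimised saddle point has a C8-C7 distance of 2.14 Å at the transition state. On that length: the forecast of 2.20 Å for C8-C7 came out 0.06 Å too long, which counts as a hit. The hydroxyl bond is next, and the same structure shows an O4-H4 distance of 1.54 Å. The forecast of 1.40 Å for O4-H4 came out 0.14 Å too short, which counts as a hit. The two forming contacts complete the ring, with a C3-C7 distance of 2.39 Å and an N6-H4 distance of 1.07 Å.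

The bond orders say how far each bond has changed. Among the bonds to hydrogen, O4-H4 has made 78% of its change in bond order, and N6-H4 has made 75% of its change in bond order. Among the bonds to C7, C8-C7 has made 50% of its change in bond order, and C3-C7 has made 32% of its change in bond order. Set against each other, O4-H4 is further along than C8-C7 at the transition state, and N6-H4 is further along than C3-C7 at the transition state. Over the whole set, the four forming and breaking bonds have made 59% of their change in bond order on average at the transition state. As to where the saddle point stands between the two sides, the blind forecast that the transition state would be central holds: this is a central transition state.

Now the energies. Between reactants and products the calculation finds a -9.7 kcal/mol reaction energy. At this level, with each molecule on its own, that is more downhill than the forecaster's guess of two sides close in energy. The way back has a 65.6 kcal/mol reverse barrier above the separate products. In the forward direction there is a 55.9 kcal/mol barrier above the separate reactants. For this height, the blind forecast of 78.0 kcal/mol for the barrier came out 22.1 kcal/mol too high. A second calculation, at the more reliable ωB97M-V/def2-TZVP//B3LYP-D3(BJ)/def2-SVP and with each molecule at its lowest located minimum, gives this step a forward barrier of 64.5 kcal/mol.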